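What happens in the step `C[C:1](C)([S@@+:5](c1cccc(Cl)c1)[CH2-:7])[CH3:8]>>Clc1cccc([S:5][CH3:7])c1.C[C:1](C)=[CH2:8]`, and what barrier goes with it?

The bond H8-C7 has to be made, and the bonds H8-C8 and C1-S5 have to be broken. As drawn, from left to right, this step is an alpha',beta elimination of a free sulfonium ylide over five centres, the ylide carbon taking the beta hydrogen, giving an alkene and a sulfide. The reactant is a sulfonium ylide: S5 carries a formal positive charge, and C7, a methylene carbon bonded to S5, carries a formal negative charge. S5 has three carbon partners: C7, C1 and a ring carbon of a chlorophenyl group, whose chlorine stands meta to sulfur. The configuration at S5 is drawn as a defined one. C1 bears two methyl groups and C8, and C8 is a methyl carbon with H8 among its three hydrogens. H8 passes from C8 to C7, and C1 leaves S5. C8-C1 rises to a double bond. The alkene has four carbons, with C8 as its methylene end and two methyl groups on C1. The sulfide has two carbon partners on S5: the chlorophenyl ring and C7, now a methyl carbon that holds the former H8. Neither product carries a formal charge.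

Every barrier is taken from the reactant at its lowest located minimum; every structure stays as optimised in the gas phase; a solvent model changes the energy alone; one level serves throughout, B3LYP-D3(BJ)/def2-SVP, and the energies are electronic. In the gas phase this step's barrier is 9.5 kcal/mol; in a conductor-like polarizable continuum model of acetonitrile it is 10.7 kcal/mol: the change of medium shifts the barrier by +1.2 kcal/mol. In the class as counted, 62 steps, the barrier shifts by a median of +1.2 kcal/mol, in eight of ten steps by +0.3 kcal/mol to +2.2 kcal/mol; this step is one of the counted; it lies within that span. If a further step of this class is in question, to get the barrier in the conductor-like model of acetonitrile, add 1.2 kcal/mol to the one in the gas phase; the margin that goes with the estimate is 1.0 kcal/mol, the span's greatest distance from the median; the margin is on the shift alone, not on how true the continuum model is; the margin of this class is larger than half of its median shift (1.0 kcal/mol against 1.2 kcal/mol): in eight of ten counted steps the barrier shifts the same way, by +0.3 kcal/mol at one end and +2.2 kcal/mol at the other, so the class gives the direction and not the size. For the step at hand, 9.5 kcal/mol plus 1.2 kcal/mol gives 10.7 kcal/mol, the very value computed in the conductor-like model of acetonitrile, to the tenth; had nothing been added, 1.2 kcal/mol would lie between the two. This step's gas-phase barrier is better taken from ωB97M-V/def2-TZVP, which on the same geometries gives 19.1 kcal/mol.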